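`CN(N)[NH:3][C:8](=O)[CH3:1]`

C1-H3 has to be made, and both N3-H3 and C1-C8 have to be broken, in this step: `CN(N)[NH:3][C:8](=O)[CH3:1]>>CN(N)[N:3]=[C:8]=O.[CH4:1]`. Steps of two public data sets, computed anew, with the same pattern of forming, breaking and order-changing bonds between the same elements make up its class.

The starting molecule is a short chain of three nitrogen atoms with an acetyl group on one end. N3 is that end of the chain: it carries the carbonyl carbon C8 and one hydrogen, H3, and its third bond goes to the middle nitrogen. The middle nitrogen bears a methyl group, and the far nitrogen is an amino group with two hydrogens. C8 is an amide carbon: it is bonded to N3, double-bonded to its oxygen and single-bonded to the methyl carbon C1. C1 carries three hydrogens of its own and has C8 as its one carbon neighbour. H3 and the acetyl methyl group therefore stand on neighbouring atoms, N3 and C8, which are joined by a bond drawn single in the reactant.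

One molecule comes apart into two, with no second reactant drawn. H3 leaves N3 and ends on C1, and C1 leaves C8. At the saddle point the reacting atoms N3, H3, C1 and C8 form a ring of four atoms. N3-C8 rises to a double bond. The new organic product is an isocyanate: C8 now bears two double bonds, one to N3 and one to oxygen, and N3 has lost its hydrogen. The other product is methane, with H3 as the fourth hydrogen on C1. The methyl group on the middle nitrogen and the amino group stand as drawn on both sides.

Both barriers are electronic energies in the gas phase, counted from the minimum at the reactant end of the path, on geometries from B3LYP-D3(BJ)/def2-SVP. At B3LYP/def2-SVP this step's barrier is 82.6 kcal/mol, at B3LYP-D3(BJ)/def2-SVP 83.0 kcal/mol: a move by +0.4 kcal/mol. The class's own record, 175 steps computed alike: a median move of 0.0 kcal/mol, eight of ten from -0.5 kcal/mol to +0.6 kcal/mol: this step lies inside that span. Between B3LYP/def2-SVP and B3LYP-D3(BJ)/def2-SVP the class's median move is small, 0.0 kcal/mol: on a next step of this class computed alike it is the allowance that counts: 0.6 kcal/mol around the barrier at B3LYP/def2-SVP with the median added, as in eight of ten or more of these steps. This step's own sum, 82.6 kcal/mol, misses its barrier at B3LYP-D3(BJ)/def2-SVP by 0.4 kcal/mol: within the allowance; taken as it is, the barrier at B3LYP/def2-SVP misses that at B3LYP-D3(BJ)/def2-SVP by 0.4 kcal/mol; this step is itself among the 175 steps counted.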